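What can I read off this step, atom by atom, when a terminal alkyne meets boron trichloride?

Look first at the groups on the reacting atoms in the drawing: `CC(C)(c1c(F)c(F)c(F)c(F)c1F)[C:3]#[CH:9].Cl[B:4](Cl)[Cl:8]>>CC(C)(c1c(F)c(F)c(F)c(F)c1F)/[C:3](=[CH:9]/[B:4](Cl)Cl)[Cl:8]`.

As drawn, from left to right, this step is a haloboration of an alkyne, boron and the halogen adding to one side over four centres.

The alkyne on the left has its triple bond between C3 and C9. C9 is the terminal carbon and carries a hydrogen. C3 is the inner carbon, and its substituent is a quaternary carbon bearing two methyl groups and a pentafluorophenyl ring, with five fluorine atoms on a six-membered ring. The partner is boron trichloride, a neutral molecule in which B4 holds three chlorine atoms, and the labelled one among them is Cl8. The right side is one molecule, a substituted alkene. Two bonds form: C9-B4 is a new bond between the terminal carbon and boron, and C3-Cl8 is a new bond between the inner carbon and the labelled chlorine. One bond breaks: B4-Cl8 is lost, and B4 ends up in a dichloroboryl group on C9. C9-C3, drawn triple on the left, is drawn double on the right. Across that double bond, B4 and Cl8 are drawn cis, and the quaternary carbon on C3 is drawn trans to B4.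

The class is one in which two molecules become one; everything here is at B3LYP-D3(BJ)/def2-SVP in the gas phase, the geometries and harmonic frequencies too; each reaction energy is the difference between the separate, relaxed molecules of the two sides: what the product side has, less what the reactant side has. The electronic reaction energy of this step, -24.8 kcal/mol, becomes -22.0 kcal/mol with zero-point energy: the correction amounts to +2.8 kcal/mol. Every vibration keeps some energy even at absolute zero, its zero-point energy, and the correction is the change of that energy; where two molecules join, part of their translation and rotation turns into new vibrations, which add to the product side's zero-point energy. Whatever the class, over 30,156 computed steps in which two molecules become one, the largest with 28 non-hydrogen atoms, the median correction is +4.5 kcal/mol, four in five from +3.4 kcal/mol to +5.6 kcal/mol; for a similar step of a class not counted here the rule by the count of molecules says: add 4.5 kcal/mol to its electronic reaction energy; margin 1.1 kcal/mol. That margin comes from the classes counted, most of them cycloadditions, and holds less often outside them. +2.7 kcal/mol is the median correction of 87 counted steps of this one class; four in five of them lie from +2.4 kcal/mol to +3.0 kcal/mol; this step's own correction lies inside that range. For a further step of the class: add 2.7 kcal/mol to its electronic reaction energy to obtain the one with zero-point energy; margin 0.3 kcal/mol (how far that range reaches from its median: at least four in five of the counted steps stay within that margin); both margins are on the correction between the two kinds of energy, neither on the level's own error. This step by the count of molecules: -20.3 kcal/mol, against -22.0 kcal/mol from the calculation, a gap of 1.7 kcal/mol, outside the count's margin of 1.1 kcal/mol. The class's rule yields -24.8 kcal/mol plus 2.7 kcal/mol, that is -22.1 kcal/mol, and leaves 0.1 kcal/mol to the computed -22.0 kcal/mol: inside the class's margin of 0.3 kcal/mol; of the two the class's rule lands nearer.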